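`CO[C:6]1=[C:4](C(C)(C)C)[CH2:9][C:3](=O)[O:2][CH2:8]1`

A methoxy group sits on C6 and a tert-butyl group on C4, and these two carbons share the ring double bond. C3 is a carbonyl carbon: it carries a doubly bonded oxygen and is joined to the ring oxygen O2. C9 is a methylene carbon between C4 and C3, and C8 is a methylene carbon between C6 and O2. The ring has six atoms. The reaction as drawn is `CO[C:6]1=[C:4](C(C)(C)C)[CH2:9][C:3](=O)[O:2][CH2:8]1>>CO[C:6]([C:4](C(C)(C)C)=[CH2:9])=[CH2:8].O=[C:3]=[O:2]`. The step drawn here, read from left to right, is a retro-hetero-Diels-Alder loss of carbon dioxide from a 3,6-dihydro-2-pyranone to a diene.

Two bonds break, C9-C3 and C8-O2, and these are the two ring bonds that hold C3 and O2 to the remaining ring atoms. The unit of C3, O2 and the carbonyl oxygen leaves as carbon dioxide, in which O2-C3 rises to a double bond. The four carbons C9, C4, C6 and C8 make up the chain of the diene: C9-C4 and C6-C8 each rise to a double bond, and C4-C6 drops to a single bond. The methoxy group stays on C6 and the tert-butyl group on C4. Open at this stage are the place of the transition state, the height of the barrier and the way the two breaking bonds share the path.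

By bond order is meant the Wiberg bond order in the IAO basis, by charge the IAO charge. Energies are given in electronic energy at B3LYP-D3(BJ)/def2-SVP in the gas phase, unless something else is named, and a barrier is counted from the minimum at the reactant end of the path.

The bonds to look at on the way up are C9-C3 and C8-O2. 23% into the stretch of the path in which the bonds change, the electronic energy at B3LYP-D3(BJ)/def2-SVP in the gas phase stands at 27.9 kcal/mol above the minimum at the reactant end of the path; C9-C3 is 1.55 Å long (bond order 0.90), C8-O2 is 1.87 Å long (0.66). Where does the transition state lie? The transition state comes at 48% of the stretch of the path in which the bonds change, and judged by how far the bond changes have come, the transition state is central. How high is that saddle point? For this step the computed profile has a barrier in electronic energy above the minimum at the reactant end of the path at B3LYP-D3(BJ)/def2-SVP in the gas phase that comes to 36.2 kcal/mol. Beside it stands a barrier in electronic energy above the minimum at the reactant end of the path at ωB97M-V/def2-TZVP//B3LYP-D3(BJ)/def2-SVP in the gas phase that comes to 42.4 kcal/mol.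

Do C9-C3 and C8-O2 change together or one after the other? Along the path C8-O2 changes before C9-C3. In terms of the path, C8-O2 reaches half of its change at 37% of the stretch of the path in which the bonds change, and C9-C3 reaches half of its change at 62% of that stretch. C8-O2 is further along than C9-C3 at the transition state. Along the path the bonds change in one stage.

The atoms C9 and C3 are the pair to look at next, beside C8 and O2. 74% into the stretch of the path in which the bonds change, the electronic energy at B3LYP-D3(BJ)/def2-SVP in the gas phase stands at 27.1 kcal/mol above the minimum at the reactant end of the path; C9-C3 is 2.00 Å long (bond order 0.31), C8-O2 is 2.40 Å long (0.06). At 74% of that stretch the path is not yet at its end: the energy there lies 33.9 kcal/mol above the minimum at the product end of the path. The calculation arrives at a reaction energy in electronic energy between the minima at the two ends of the path at B3LYP-D3(BJ)/def2-SVP in the gas phase that comes to -6.8 kcal/mol.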